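Student: For this nitrile sulfide and cyclobutanone, how high is the barrier of their step, and what margin do I keep on a further reaction of the same class?

Tutor: Start with the structures, and with what sits on and next to the atoms that react: `C[C:6]#[N+:2][S-:1].C1C[C:3](=[O:9])C1>>C[C:6]1=[N:2][S:1][C:3]2(CCC2)[O:9]1`.

The step drawn here, read from left to right, is a 1,3-dipolar cycloaddition of a nitrile sulfide to a carbonyl group.

In the nitrile sulfide, C6 carries a methyl group and is triply bonded to N2. N2 is bonded to S1, the end atom of the chain. N2 bears a formal positive charge and S1 a formal negative charge, and S1 has no substituent beyond N2.

The ketone is a four-membered ring of three methylene groups and one carbonyl carbon. That carbonyl carbon is C3, doubly bonded to O9, with a methylene group on each side. O9 has no bond to any other atom.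

The labels pair the ends of the chain with the two atoms of the carbonyl group: C6 with O9, and S1 with C3. Two bonds form, C6-O9 and S1-C3. In the same step, O9-C3 drops to a single bond, and C6-N2, a triple bond in the nitrile sulfide, is drawn as a double bond in the product. No bond breaks in the drawing.

What is new in the product is a five-membered ring holding two carbons, one nitrogen, one sulfur and one oxygen. C3 now bears S1, O9 and its two methylene neighbours, and it belongs to both rings. C6 bears its methyl group and O9, S1 links N2 to C3, and neither N2 nor S1 keeps a formal charge.

Counted from the separated molecules; in this class two molecules meet at the saddle point; all at B3LYP-D3(BJ)/def2-SVP, geometries and harmonic frequencies too, as ideal gases at 298.15 K and 1 atm each.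

Added here are the changes in zero-point energy and thermal enthalpy and the entropy term, which is minus the temperature times the change in entropy.

In electronic energy 4.5 kcal/mol, in free energy 18.3 kcal/mol: this reaction's correction comes to +13.8 kcal/mol.

The entropy term alone comes to +13.1 kcal/mol: at the saddle point two molecules move as one unit, and free motion has turned into vibration.

Over 42 counted reactions of the class: a median of +13.8 kcal/mol, +12.3 kcal/mol to +15.1 kcal/mol for four in five; here it lies inside that range.

What to try on a further reaction of the class: add 13.8 kcal/mol, allow a margin of 1.5 kcal/mol; at least four cases in five stayed inside that.

Here: 4.5 kcal/mol plus 13.8 kcal/mol makes 18.3 kcal/mol, against 18.3 kcal/mol computed: 0.0 kcal/mol apart, inside the margin.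

How often such an estimate holds was counted on some computed cases of the class; for further cases it may hold less often.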